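The bonds that have to be made and broken are read from the labelled reaction `COC(=O)C[C:7]#[N+:9][S-:6].c1csc([CH:2]=[CH2:8])c1>>COC(=O)C[C:7]1=[N:9][S:6][CH2:8][C@H:2]1c1cccs1`. As drawn, from left to right, this step is a 1,3-dipolar cycloaddition of a nitrile sulfide to an alkene. Two bonds form, C7-C2 and S6-C8, and each joins one molecule to the other. Nothing breaks outright: C7-N9 drops to a double bond and C2-C8 drops to a single bond. The first molecule, `COC(=O)C[C:7]#[N+:9][S-:6]`, carries its reacting atoms as a chain of three, C7, N9 and S6. C7 is triple-bonded to N9, N9 bears a formal positive charge, and the terminal S6 bears a formal negative charge. C7 has no hydrogen; its other neighbour is a methylene group, which links it to a methyl ester group. The second molecule, `c1csc([CH:2]=[CH2:8])c1`, is an alkene with a thiophene ring at one end. C2 bears one hydrogen and that ring, joined through the ring carbon next to the ring sulfur, while C8 is a methylene end with two hydrogens. The pairing as drawn puts C7 on C2, the carbon that bears the thiophene ring, and S6 on C8, the unsubstituted end. The opposite pairing, C7 with C8 and S6 with C2, is not the one drawn here. What is new in the product, `COC(=O)C[C:7]1=[N:9][S:6][CH2:8][C@H:2]1c1cccs1`, is a five-membered ring with sulfur and nitrogen as neighbours and no formal charges, and a stereocentre at C2, which keeps the thiophene ring and one hydrogen.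

Both barriers are electronic energies in the gas phase, counted from the complex of the two partners, on geometries from B3LYP-D3(BJ)/def2-SVP. Counted from the separated molecules this step's barrier at M06-2X/def2-TZVP is 6.2 kcal/mol: the two first bind to a complex 9.0 kcal/mol below them, and it is from that complex that the climb to the saddle point starts; so the barriers here count from it. -1.4 kcal/mol: by so much this step's barrier moves from M06-2X/def2-TZVP, 15.2 kcal/mol, to ωB97M-V/def2-TZVP, 13.8 kcal/mol. Its class, 667 steps computed alike, has a median of -0.9 kcal/mol for that change, with eight of ten from -1.5 kcal/mol to -0.3 kcal/mol: this step lies inside that span. A next step of this class computed alike: its barrier at M06-2X/def2-TZVP plus the class's median, give or take 0.6 kcal/mol, is what to expect at ωB97M-V/def2-TZVP: it held in eight of ten or more of these steps. For this step too the sum came within the allowance: 14.3 kcal/mol, 0.5 kcal/mol from its barrier at ωB97M-V/def2-TZVP; without the median added the miss is 1.4 kcal/mol; this step is itself among the 667 steps counted.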